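Look at this reaction with me, and keep the labels in view: `CO[c:6]1c(=O)o[cH:1][cH:8][cH:9]1.FC(F)(F)[C:3]#[CH:5]>>CO[C@@:6]12C(=O)O[C@@H:1]([CH:8]=[CH:9]1)[C:3](C(F)(F)F)=[CH:5]2`. What comes to mind first if the structures are all you have? The forecaster pictured the pyrone ring as a four-carbon diene spanning C1, C8, C9 and C6, with C3 and C5 of the alkyne as the two-carbon component.

As drawn, from left to right, this step is a Diels-Alder reaction of a 2-pyrone with an alkyne. Partner A is `CO[c:6]1[cH:9][cH:8][cH:1]oc1=O`, which bears C1, C6, C8 and C9, and partner B is `[CH:5]#[C:3]C(F)(F)F`, which bears C3 and C5.

Now read the drawing with care. C6 carries the methoxy group and is joined to the carbonyl carbon of the ring. C1 is joined to the ring oxygen. C3 carries the trifluoromethyl group, and C5 carries a hydrogen. Two bonds form, C6-C5 and C1-C3. In the drawn product, C9-C8 rises to a double bond, C6-C9 and C8-C1 drop to single bonds, and the triple bond C5-C3 becomes a double bond.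

What did the forecaster make of those ends? The forecaster reasoned that C3 would bring the trifluoromethyl group to the C1 contact, whereas the hydrogen-bearing C5 would reach C6 unhindered. The forecaster expected C6-C5 to be the shorter and more advanced bond at the transition state, with C1-C3 the longer.

And the cost? The forecaster reasoned that the linear triple bond would have to bend and that the pyrone would lose stabilisation. The forecaster expected the trifluoromethyl and methoxy groups to lower that cost, though not dramatically.

What about the look of the transition state? The forecaster reasoned that forming two new bonds would release much energy and that the partial bonds would still be long. The forecaster concluded that the transition state would be central.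

Now you can turn to the calculation. What follows is enthalpy at ωB97M-V/def2-TZVP on geometries from B3LYP-D3(BJ)/def2-SVP in the gas phase wherever nothing else is named, with each barrier counted from the separated molecules. The saddle point carries a single imaginary frequency of 445i cm-1, and the path runs in one stage.

How high is the climb? A first figure is a 12.5 kcal/mol barrier in electronic energy above the separated molecules at B3LYP-D3(BJ)/def2-SVP in the gas phase. Next comes an 18.0 kcal/mol barrier in enthalpy above the separated molecules at ωB97M-V/def2-TZVP//B3LYP-D3(BJ)/def2-SVP in the gas phase. The blind forecast of 23.0 kcal/mol for the barrier in enthalpy above the separated molecules at ωB97M-V/def2-TZVP//B3LYP-D3(BJ)/def2-SVP in the gas phase was 5.0 kcal/mol too high.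

What goes into that climb? Bending partner A into its saddle-point shape comes with an electronic distortion energy of partner A of 16.5 kcal/mol at B3LYP-D3(BJ)/def2-SVP in the gas phase. The electronic distortion energy of partner B at B3LYP-D3(BJ)/def2-SVP in the gas phase, 13.0 kcal/mol, is smaller than that of partner A, 16.5 kcal/mol. Set against these stands an electronic interaction energy of -17.1 kcal/mol between the two distorted partners at the transition state at B3LYP-D3(BJ)/def2-SVP in the gas phase. Which pairing of frontier orbitals lies closer? The gap from the HOMO of partner A to the LUMO of partner B at B3LYP-D3(BJ)/def2-SVP, 5.9 eV, is smaller than the gap from the HOMO of partner B to the LUMO of partner A at B3LYP-D3(BJ)/def2-SVP, 7.2 eV. And where does the path end? The step comes out with a reaction energy in enthalpy between the separate, relaxed molecules of the two sides at ωB97M-V/def2-TZVP//B3LYP-D3(BJ)/def2-SVP in the gas phase that comes to -41.3 kcal/mol.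

Now take the new bonds one at a time. The optimised saddle point has C6-C5 measuring 2.38 Å at the transition state. The forecast of 2.20 Å for C6-C5 was 0.18 Å too short. Turn to the other new bond, and the same structure has C1-C3 measuring 2.14 Å. The forecast of 2.40 Å for C1-C3 was 0.26 Å too long. For scale, the finished bicycle has C6-C5 measuring 1.53 Å at the product end of the path and C1-C3 measuring 1.52 Å.

How far has the bonding come at the saddle point? By bond order is meant the Wiberg bond order in the IAO basis, by charge the IAO charge, at B3LYP-D3(BJ)/def2-SVP. The two new bonds show a C6-C5 bond order of 0.25 at the transition state and a C1-C3 bond order of 0.35. Around the ring you find a C9-C8 bond order of 1.47, a C6-C9 bond order of 1.33 and a C8-C1 bond order of 1.36. The alkyne carbons show a C5-C3 bond order of 2.46. C6-C5 has made 25% of its change in bond order, and C1-C3 has made 36% of its change in bond order. The two forming bonds have made 31% of their change in bond order on average, alongside a synchronicity of 0.83 at the transition state. The blind forecast that the transition state would be central does not hold: this is an early transition state.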